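`C([CH:7]=[CH2:3])Oc1nc(-c2ncccc2)nc([c:1]1)C(F)(F)F`

A: C1 is a ring carbon that bears no hydrogen and carries the unpaired electron as drawn. One neighbour holds the trifluoromethyl group, and the other holds the oxygen of the allyl group. In that group, C7 is the inner alkene carbon and C3 the methylene end. The step as drawn: `C([CH:7]=[CH2:3])Oc1nc(-c2ncccc2)nc([c:1]1)C(F)(F)F>>c1cccc(n1)-c1nc2[c:1]([C@@H:7]([CH2:3])CO2)c(n1)C(F)(F)F`.

B: Which bonds change?

A: C7-C1 forms, and C3-C7 falls to a single bond. In the product, C3 carries the unpaired electron. As drawn, the step is a closure of a five-membered ring by an aryl radical onto an allyl group.

B: What would one expect from the structures alone?

A: The forecaster reasoned that an aryl radical would be very reactive. It argued that the electron-poor ring should make the radical electrophilic and favour attack on the alkene. It expected the tight tether to work against this. The forecaster concluded that the reactivity should outweigh the tether in the barrier. It inferred that a strongly exothermic step should have an early transition state, with the forming bond remaining long.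

B: What does the transition state look like?

A: The reactant has a C3-C7 separation of 1.32 Å at the start of the path. The saddle point shows a C7-C1 length of 2.29 Å at the saddle point, beside C3-C7 at 1.34 Å at the transition state. The forecast of 2.30 Å for C7-C1 was 0.01 Å too long.

B: How high is the barrier?

A: For the energies, the measure is gas-phase electronic energy, from the reactant-side minimum. The origin of energies and geometries is OrbMol v2, which is a neural network potential. The step has a 2.3 kcal/mol barrier. The blind guess of 5.0 kcal/mol for the barrier proved 2.7 kcal/mol too high. The path started from a single starting conformer.

B: And the product side?

A: The optimised product has a C7-C1 separation of 1.52 Å at the product end, beside C3-C7 measuring 1.49 Å at the product end. The energy balance of the step is a -33.9 kcal/mol reaction energy between the minima at either end. The potential imitates ωB97M-V in def2-TZVPD.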